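Across this step every bond stays where it is, every ring stays whole, and the form at the end is drawn exactly like the form at the start. Only the shape of each molecule changes, through a turn about the bond that joins its ring systems. Here is the first of the pair, molecule A: `[c:1]1(-[c:8]2[c:3](ccn[cH:6]2)[NH:9]S(C)(=O)=O)[n:10]c2n(c(=O)n(c(=O)c2[n:5]1-[c:4]1ccc(OC)c[cH:2]1)C)C`. Beside it stands molecule B: `C(F)(F)(F)c1c2c([c:16]([N:13]3CCN(C[CH2:18]3)C(C)C)[c:14]([cH:12]n2)-[c:19]2[n:17]nc([n:15]2-[c:11]2ccccc2)S)ccc1`.

The source of energies and structures is the neural network potential OrbMol v2. In molecule A the bond C1-C8 joins an imidazole ring, fused to a ring with carbonyl groups and with methyl groups on its nitrogens, to a pyridine ring. In molecule B the bond C14-C19 joins the pyridine half of a quinoline to a triazole ring that carries a thiol group. Each shows a biaryl-type turn through the plane.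

Read the drawings at the moving bond first. Of the four atoms beside the axis of molecule A, N5 bears an aryl ring, N10 is bare, C3 bears a nitrogen substituent and C6 bears a hydrogen, and of the four atoms beside the axis of molecule B, C12 bears a hydrogen, C16 bears a nitrogen substituent, N17 is bare and N15 bears an aryl ring. In the flat form of molecule A N5 lines up with C6, and N10 with C3, and going through the plane brings C16 of molecule B past N17 and C12 past N15. Set side by side, the drawings give the same pattern at both bonds, and the passing pairs come out alike. The differences there lie in what the substituents are. On C3 sits a methanesulfonamide whose nitrogen keeps its hydrogen, H9, while on C16 sits a piperazine ring joined through N13, with H18 on a ring carbon beside that nitrogen. The aryl ring on N5 is a methoxyphenyl group, joined at C4, and the aryl ring on N15 is a plain phenyl group, joined at C11. These molecules differ in more than the groups beside the axis. Molecule A has its fused ring with the carbonyl groups, and molecule B has a trifluoromethyl group on the benzene half of the quinoline and an isopropyl group on the far piperazine nitrogen.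

Take molecule A first, along the path from the form it leaves to the form it reaches. The twist about C1-C8 of molecule A moves from about 35° through 1° at the saddle to about 35°, and at the transition state the torsion angle N5-C1-C8-C3 of molecule A comes to 179°. On the edge where N5 of molecule A faces C6, the closest contact at the saddle point is C4···H6 at 2.28 Å. Here H6 is the hydrogen on C6, and C4 is the ring carbon of the methoxyphenyl group. At the saddle point, where N10 of molecule A meets C3, N10···H9 is down to 1.77 Å. The angle C1-C8-C3 of molecule A stays at 121° throughout. A turn about C4-N5 of molecule A comes with the motion. The potential approximates ωB97M-V in def2-TZVPD.

Now molecule B, read the same way. The twist of one ring against the other of molecule B reads 1° in the transition state, against about 55° in the form it leaves and about 55° in the form it reaches. Where C16 of molecule B passes N17, H18···N17 closes to 2.35 Å at the saddle point. One transition state was found in each molecule, and others may exist. A turn about N13-C16 of molecule B comes with the motion, and N15-C11 of molecule B turns as well on the way. The piperazine ring and the phenyl group are the parts attached at those bonds.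

Gas-phase electronic energy is meant, counted from the starting form. The paths contain a saddle point 2.3 kcal/mol above the start for molecule A and a climb of 8.6 kcal/mol to the saddle point for molecule B. Each barrier comes from one starting conformer only. End minus start of molecule A comes to 0.6 kcal/mol, and the two count as level, and the end minus the start of molecule B comes to 0.0 kcal/mol, and the two count as level. The barrier of molecule B is 6.3 kcal/mol higher than that of molecule A.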